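Which bonds have to change in `COC(=O)C[C:2]1=[CH:6][C@@H:3]2O[C@H:4]1[CH:5]=[CH:1]2>>COC(=O)C[C:2]#[CH:6].o1[cH:3][cH:1][cH:5][cH:4]1`, and how high is the barrier of this step?

The step drawn here, read from left to right, is a retro-Diels-Alder loss of an alkyne from a 7-oxanorbornadiene to a furan.

Two bonds have to break, C3-C6 and C4-C2, and no bond forms between atoms that were unbonded. Every other change is a change of bond order. Start with the reactant, a bicycle with C3 and C4 as its bridgeheads. Each of these two carbons bears one hydrogen and the bridging oxygen, and both are drawn with a defined configuration. Counting the carbons alone, C3, C6, C2, C4, C5 and C1 make a six-membered ring, and the oxygen spans it from C3 to C4, closing two five-membered rings. One side of the six-membered ring holds a double bond between C2 and C6, and the other side holds a double bond between C1 and C5. C6, C1 and C5 each bear one hydrogen. C2 carries the single side chain, a methylene group leading to a methyl ester, and no bond of that chain changes.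

Now place the two breaking bonds on this skeleton. C3-C6 joins one bridgehead to the hydrogen-bearing end of the first double bond, and C4-C2 joins the other bridgehead to the end that bears the side chain. Once both are broken, the structure falls into two molecules. C2 and C6 make up the alkyne `[CH:6]#[C:2]CC(=O)OC`, where C2-C6 rises to a triple bond, with a terminal hydrogen on C6 and the side chain on C2. The ring oxygen, C3, C1, C5 and C4 make up the furan `[cH:5]1[cH:1][cH:3]o[cH:4]1`, where C3-C1 rises to a double bond, C5-C4 rises to a double bond, and C1-C5 drops to a single bond.

B3LYP-D3(BJ)/def2-SVP for energies, geometries and harmonic frequencies alike, an ideal gas at 298.15 K and 1 atm; in this class one molecule passes through the saddle point, and barriers count from the reactant at its lowest located minimum.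

From electronic to Gibbs free energy a barrier adds three changes: zero-point energy, thermal enthalpy, and entropy times minus the temperature.

In electronic energy 36.3 kcal/mol, in free energy 32.8 kcal/mol: this reaction's correction comes to -3.5 kcal/mol.

The entropy term alone comes to -1.5 kcal/mol: a single molecule keeps its translation and nearly all its rotation on the way to the saddle point.

196 reactions counted for the class: a median correction of -3.8 kcal/mol, four in five between -4.4 kcal/mol and -3.0 kcal/mol; here it lies inside that range.

Taking 3.8 kcal/mol off the electronic barrier of each of these reactions gave the one in free energy to within 0.8 kcal/mol in at least four cases in five: the margin to keep.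

For this reaction the median correction gives 32.5 kcal/mol, the computed barrier 32.8 kcal/mol: a gap of 0.3 kcal/mol, inside the margin.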